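Which groups sit on the reacting atoms of `CC(C)C[c:10]1[n:9][n:6][cH:11][n:4][n:8]1.[CH:3]#[CH:2]>>CC(C)C[C@:10]12[N:9]=[N:6][C@H:11]([N:4]=[N:8]1)[CH:2]=[CH:3]2`? An isobutyl group sits on C10 and a hydrogen on C11, and each alkyne carbon, C3 and C2, bears one hydrogen.

As drawn, from left to right, this step is a Diels-Alder reaction of an azine with an alkyne.

What are the two molecules? `CC(C)C[c:10]1[n:9][n:6][cH:11][n:4][n:8]1` is a six-membered ring of two carbons and four nitrogens: C10 lies between N9 and N8, C11 lies between N6 and N4, and the nitrogens stand in the adjacent pairs N9-N6 and N8-N4. `[CH:3]#[CH:2]` is the alkyne, with C3-C2 as its triple bond.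

Which bonds change? Two bonds form, C10-C3 and C11-C2. C3-C2 drops to a double bond. C10-N9, C10-N8, N4-C11 and N6-C11 drop to single bonds, and N9-N6 and N8-N4 rise to double bonds.

What is new in the product? In `CC(C)C[C@:10]12[CH:3]=[CH:2][C@H:11]([N:6]=[N:9]1)[N:4]=[N:8]2`, three two-atom bridges, N9-N6, N8-N4 and C3-C2, span C10 and C11. C10 now bears the isobutyl group, N9, N8 and C3, and C11 bears its hydrogen, N6, N4 and C2.

On geometries from B3LYP-D3(BJ)/def2-SVP throughout: electronic energies in the gas phase, with barriers from the separated molecules.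

Between B3LYP-D3(BJ)/def2-SVP and B3LYP-D3(BJ)/def2-TZVP this step's barrier moves by +2.9 kcal/mol: from 13.9 kcal/mol to 16.8 kcal/mol.

In its class, 182 steps computed alike, the same change comes to +3.0 kcal/mol in the median and to between +2.5 kcal/mol and +4.0 kcal/mol in eight of ten: this step lies inside that span.

For a next step computed alike, put the B3LYP-D3(BJ)/def2-TZVP barrier at the B3LYP-D3(BJ)/def2-SVP barrier plus the class's median, allowance 1.0 kcal/mol: eight of ten or more of the steps counted came within the allowance.

This step's own barriers, 13.9 kcal/mol at B3LYP-D3(BJ)/def2-SVP and 16.8 kcal/mol at B3LYP-D3(BJ)/def2-TZVP, differ by 2.9 kcal/mol; the sum with the median is 16.9 kcal/mol, 0.1 kcal/mol the distance left: within the allowance.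

The 182 steps counted include this step.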